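Notes to self on the ring closure of `C/[N:9]=[C:8](\C)[N:5]=[CH2:6]` to `C[N:9]1[CH2:6][N:5]=[C:8]1C`.

The ring in which the bonds change has four atoms: C6, N5, C8 and N9. In the reactant they make an open chain. C6 is a terminal methylene carbon, double-bonded to N5. N5 is singly bonded to C8. C8 carries a methyl group and is double-bonded to N9. N9 carries its own methyl group. In the product the two chain ends are joined, so the four atoms become a four-membered ring.

Bookkeeping from the drawn structures. C6-N9 forms, and it is the one new bond. C6-N5 drops to a single bond. C8-N5 rises to a double bond. C8-N9 drops to a single bond. Nothing breaks outright; the two double bonds of the chain turn into one double bond in a new position plus the new ring bond. Both methyl groups stay where they are.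

Questions to carry along the path. How long is C6-N9 at each stop, and how much of a bond is it there? Where in the stretch of bond changes does the transition state lie? Does the path have one stage or several? How high is the top?

Conventions, so I can read these notes later: charges are IAO charges and bond orders are Wiberg bond orders in the IAO basis. And for energies, barriers are counted from the minimum at the reactant end of the path; unless something else is named they are given in electronic energy, in the gas phase, at B3LYP-D3(BJ)/def2-SVP.

On the overall shape, the path runs in one stage.

Starting at the reactant end, the thing to look at is the gap between the methylene carbon and the methyl-bearing nitrogen. The calculation gives that at 23% of the stretch of the path in which the bonds change the electronic energy at B3LYP-D3(BJ)/def2-SVP in the gas phase is 24.9 kcal/mol above the minimum at the reactant end of the path, with C6-N9 at 2.23 Å (bond order 0.22).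

Next to locate is the top. According to the calculation, the transition state comes at 50% of the stretch of the path in which the bonds change, and judged by how far the bond changes have come, the transition state is central. For the new bond itself the calculation finds that C6-N9 is half changed at 49% of the stretch of the path in which the bonds change.

Now the height. The path's own top corresponds to a barrier of 33.5 kcal/mol in electronic energy above the minimum at the reactant end of the path at B3LYP-D3(BJ)/def2-SVP in the gas phase. Re-evaluating the energy on the same geometries, the calculation gives a barrier of 34.0 kcal/mol in electronic energy above the minimum at the reactant end of the path at ωB97M-V/def2-TZVP//B3LYP-D3(BJ)/def2-SVP in the gas phase.

Past the top, the same distance is what to watch, now as a bond of the closed ring. What do its length, its bond order and the energy look like at the product end of the stretch? The calculation finds that at 99% of the stretch of the path in which the bonds change the electronic energy at B3LYP-D3(BJ)/def2-SVP in the gas phase is 14.7 kcal/mol above the minimum at the reactant end of the path, with C6-N9 at 1.57 Å (bond order 0.92).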